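What do people mean when they quote "the barrier" of a step, and is it one number?

Start with the drawn reaction, `O=c1o[cH:3][cH:8][cH:1][cH:5]1.CO/[CH:7]=[CH:4]/[N+](=O)[O-]>>CO[C@H:7]1[C@@H:5]2C(=O)O[C@@H:3]([CH:8]=[CH:1]2)[C@@H:4]1[N+](=O)[O-]`: two new bonds have to be made, C5-C7 and C3-C4. None of the drawn bonds breaks outright. C7-C4 drops to a single bond, C5-C1 drops to a single bond, C8-C3 drops to a single bond, and C1-C8 rises to a double bond. As drawn, from left to right, this step is a Diels-Alder reaction of a 2-pyrone with an alkene. In the ring of `O=c1[cH:5][cH:1][cH:8][cH:3]o1`, C3 carries the ring oxygen and C5 is bonded to the carbonyl carbon; in `CO/[CH:7]=[CH:4]/[N+](=O)[O-]`, C7 bears the methoxy group and C4 the nitro group.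

Your question now splits in two. How high is the saddle point between these structures? And how does that height change with the kind of energy and with the method?

Any height needs a convention: energies are given in electronic energy at ωB97M-V/def2-TZVP//B3LYP-D3(BJ)/def2-SVP in the gas phase and a barrier is counted from the separated molecules, unless something else is named. On that footing the step has a barrier of 23.3 kcal/mol in electronic energy above the separated molecules at ωB97M-V/def2-TZVP//B3LYP-D3(BJ)/def2-SVP in the gas phase.

Now walk through the kinds of energy, one at a time. With zero-point energy included, the calculation has a barrier of 24.0 kcal/mol in electronic energy with zero-point energy above the separated molecules at ωB97M-V/def2-TZVP//B3LYP-D3(BJ)/def2-SVP in the gas phase. Going from electronic energy to electronic energy with zero-point energy at B3LYP-D3(BJ)/def2-SVP in the gas phase moves the barrier, counted from the separated molecules, by 0.7 kcal/mol: the two values count as about the same.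

The enthalpy of activation is the heat content of the saddle point minus that of the starting molecules, at constant pressure, with their thermal motion counted in. For this step the enthalpy column reads as a barrier of 23.5 kcal/mol in enthalpy above the separated molecules at ωB97M-V/def2-TZVP//B3LYP-D3(BJ)/def2-SVP in the gas phase. Going from electronic energy to enthalpy at B3LYP-D3(BJ)/def2-SVP in the gas phase moves the barrier, counted from the separated molecules, by 0.2 kcal/mol: the two values count as about the same.

The next kind is free energy, where the step shows a barrier of 37.4 kcal/mol in free energy (harmonic, 1 atm) above the separated molecules at ωB97M-V/def2-TZVP//B3LYP-D3(BJ)/def2-SVP in the gas phase. Going from electronic energy to free energy (harmonic, 1 atm) at B3LYP-D3(BJ)/def2-SVP in the gas phase raises the barrier, counted from the separated molecules, by 14.1 kcal/mol. With the low modes treated after Grimme, the saddle point stands at a barrier of 37.9 kcal/mol in free energy (low modes after Grimme, 1 atm) above the separated molecules at ωB97M-V/def2-TZVP//B3LYP-D3(BJ)/def2-SVP in the gas phase. Then comes the standard state: the harmonic treatment yields a barrier of 35.6 kcal/mol in free energy (harmonic, 1 M) above the separated molecules at ωB97M-V/def2-TZVP//B3LYP-D3(BJ)/def2-SVP in the gas phase. Going from electronic energy to free energy (harmonic, 1 M) at B3LYP-D3(BJ)/def2-SVP in the gas phase raises the barrier, counted from the separated molecules, by 12.3 kcal/mol. The Grimme treatment in that same state yields a barrier of 36.0 kcal/mol in free energy (low modes after Grimme, 1 M) above the separated molecules at ωB97M-V/def2-TZVP//B3LYP-D3(BJ)/def2-SVP in the gas phase.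

Now turn to the level of theory. On the geometries optimised at B3LYP-D3(BJ)/def2-SVP, the saddle point's and those of the minima on both sides, the barrier in electronic energy above the separated molecules in the gas phase comes to 19.0 kcal/mol at B3LYP-D3(BJ)/def2-SVP, 19.2 kcal/mol at B3LYP-D3(BJ)/6-31G(d), 16.1 kcal/mol at PBE0-D3(BJ)/def2-SVP, 26.8 kcal/mol at ωB97X-D/def2-TZVP and 23.3 kcal/mol at ωB97M-V/def2-TZVP. Set each one beside the level of the geometry. To begin with, with B3LYP-D3(BJ)/def2-SVP as the reference, B3LYP-D3(BJ)/6-31G(d)//B3LYP-D3(BJ)/def2-SVP moves the barrier, counted from the separated molecules, by no more than 0.2 kcal/mol, in electronic energy in the gas phase: the two values count as about the same. Next, with B3LYP-D3(BJ)/def2-SVP as the reference, PBE0-D3(BJ)/def2-SVP//B3LYP-D3(BJ)/def2-SVP gives a barrier, counted from the separated molecules, that is 2.9 kcal/mol lower, in electronic energy in the gas phase. Finally, with B3LYP-D3(BJ)/def2-SVP as the reference, ωB97X-D/def2-TZVP//B3LYP-D3(BJ)/def2-SVP gives a barrier, counted from the separated molecules, that is 7.8 kcal/mol higher, in electronic energy in the gas phase.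

Where does the step lead? The path closes with a -7.6 kcal/mol reaction energy in electronic energy between the minima at the two ends of the path at B3LYP-D3(BJ)/def2-SVP in the gas phase. The step shows a -16.8 kcal/mol reaction energy in electronic energy between the minima at the two ends of the path at ωB97M-V/def2-TZVP//B3LYP-D3(BJ)/def2-SVP in the gas phase.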